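`O=[C:6]1[CH2:8][C@@:2](c2ccc(F)cc2)(C(F)(F)F)[O:3]1`

A: Start with the structures as drawn. The four-membered ring holds C6, C8, C2 and O3. C2 bears a para-fluorophenyl group and a trifluoromethyl group and is bonded to the ring oxygen O3. C6 carries the carbonyl oxygen and is bonded to O3 as well. C8 is a methylene end between C6 and C2.

B: And what is drawn for the step?

A: The reaction is `O=[C:6]1[CH2:8][C@@:2](c2ccc(F)cc2)(C(F)(F)F)[O:3]1>>O=[C:6]=[CH2:8].Fc1ccc([C:2](C(F)(F)F)=[O:3])cc1`. Reading across, C8-C2 breaks and O3-C6 breaks. C8-C6 rises to a double bond, and C2-O3 rises to a double bond. On the right, C2 still bears the para-fluorophenyl and trifluoromethyl groups, with O3 as its carbonyl oxygen.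

The step drawn here, read from left to right, is a [2+2] cycloreversion of a beta-lactone to a ketene and a carbonyl compound.

B: Where do the structures come from?

A: The saddle point and the minima on both sides were optimised at B3LYP-D3(BJ)/def2-SVP in gas phase. Every other level is a single point on those geometries.

B: Then there are two open questions. How high is the barrier at the geometry's own level, and how far does the number differ at each other level?

A: Take the first one. Barriers are counted from the reactant at its lowest located minimum; unless something else is named they are given in electronic energy, in the gas phase, at B3LYP-D3(BJ)/def2-SVP. The calculation finds a barrier of 52.3 kcal/mol in electronic energy above the reactant at its lowest located minimum at B3LYP-D3(BJ)/def2-SVP in the gas phase. For the two sides it has a reaction energy in electronic energy between the separate, relaxed molecules of the two sides at B3LYP-D3(BJ)/def2-SVP in the gas phase that comes to 30.0 kcal/mol.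

B: Keep the basis set and take B3LYP/def2-SVP next. What comes out?

A: The computed step carries a barrier of 53.1 kcal/mol in electronic energy above the reactant at its lowest located minimum at B3LYP/def2-SVP//B3LYP-D3(BJ)/def2-SVP in the gas phase. Its two sides come with a reaction energy in electronic energy between the separate, relaxed molecules of the two sides at B3LYP/def2-SVP//B3LYP-D3(BJ)/def2-SVP in the gas phase that comes to 24.6 kcal/mol. In electronic energy in the gas phase, the change from B3LYP-D3(BJ)/def2-SVP to B3LYP/def2-SVP//B3LYP-D3(BJ)/def2-SVP moves the barrier, counted from the reactant at its lowest located minimum, by 0.8 kcal/mol, which counts as about the same.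

B: Now the other basis set. What about B3LYP-D3(BJ)/6-31G(d)?

A: Here the step has a barrier of 51.3 kcal/mol in electronic energy above the reactant at its lowest located minimum at B3LYP-D3(BJ)/6-31G(d)//B3LYP-D3(BJ)/def2-SVP in the gas phase. Beside it stands a reaction energy in electronic energy between the separate, relaxed molecules of the two sides at B3LYP-D3(BJ)/6-31G(d)//B3LYP-D3(BJ)/def2-SVP in the gas phase that comes to 30.7 kcal/mol. In electronic energy in the gas phase, the change from B3LYP-D3(BJ)/def2-SVP to B3LYP-D3(BJ)/6-31G(d)//B3LYP-D3(BJ)/def2-SVP moves the barrier, counted from the reactant at its lowest located minimum, by 1.0 kcal/mol, which counts as about the same.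

B: And B3LYP/6-31G(d), with that same basis set?

A: The calculation now has a barrier of 52.1 kcal/mol in electronic energy above the reactant at its lowest located minimum at B3LYP/6-31G(d)//B3LYP-D3(BJ)/def2-SVP in the gas phase. For the two sides there is a reaction energy in electronic energy between the separate, relaxed molecules of the two sides at B3LYP/6-31G(d)//B3LYP-D3(BJ)/def2-SVP in the gas phase that comes to 25.2 kcal/mol. In electronic energy in the gas phase, the change from B3LYP-D3(BJ)/def2-SVP to B3LYP/6-31G(d)//B3LYP-D3(BJ)/def2-SVP moves the barrier, counted from the reactant at its lowest located minimum, by 0.2 kcal/mol, which counts as about the same.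

B: One more remains. What does the saddle point give at PBE0-D3(BJ)/def2-SVP?

A: The step comes out with a barrier of 58.7 kcal/mol in electronic energy above the reactant at its lowest located minimum at PBE0-D3(BJ)/def2-SVP//B3LYP-D3(BJ)/def2-SVP in the gas phase. Its two sides carry a reaction energy in electronic energy between the separate, relaxed molecules of the two sides at PBE0-D3(BJ)/def2-SVP//B3LYP-D3(BJ)/def2-SVP in the gas phase that comes to 38.4 kcal/mol. In electronic energy in the gas phase, the change from B3LYP-D3(BJ)/def2-SVP to PBE0-D3(BJ)/def2-SVP//B3LYP-D3(BJ)/def2-SVP raises the barrier, counted from the reactant at its lowest located minimum, by 6.4 kcal/mol.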